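Notes to self, straight from the drawing. In the carbonyl oxide `[CH2:7]=[O+:6][O-:9]`, C7 is a methylene end with two hydrogens, double-bonded to O6. O6 bears the formal plus charge, and O9, bonded to O6, bears the formal minus charge, which makes C7 and O9 the two ends of a three-atom chain. In the alkene `Fc1ccccc1[CH:4]=[CH2:2]`, C4 carries one hydrogen and a benzene ring, and that ring has a fluorine on the position next to the ring carbon bearing C4. C2 is the alkene's methylene end, with two hydrogens. The product side is one molecule, `Fc1ccccc1[C@@H:4]1[CH2:7][O:6][O:9][CH2:2]1`.

As drawn, from left to right, this step is a 1,3-dipolar cycloaddition of a carbonyl oxide to an alkene.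

Two bonds are new on the product side: C7-C4 and O9-C2. C7-O6 drops to a single bond, and C4-C2 drops to a single bond. The new bonds close a five-membered ring made of three carbons and two adjacent oxygens, and the product carries neither formal charge. C4 now bears four groups, namely the fluorinated benzene ring, its hydrogen, C7 and C2, and the product is drawn with a stereo mark at that carbon, but the C7 and C2 branches differ only in their labels, so C4 is not a stereocentre.

By reaction energy is meant the difference between the separate, relaxed molecules of the two sides; both levels are run on one set of geometries, from B3LYP-D3(BJ)/def2-SVP; the energies are electronic, in the gas phase.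

This step's reaction energy reads -60.1 kcal/mol at B3LYP/def2-SVP and -65.1 kcal/mol at B3LYP-D3(BJ)/def2-SVP, a shift of -5.0 kcal/mol.

Among the 241 steps counted for this class, the median shift is -5.2 kcal/mol, with eight of ten between -6.5 kcal/mol and -4.5 kcal/mol; this step, one of those counted, lies inside that span.

On a further step of the class, the reaction energy at B3LYP-D3(BJ)/def2-SVP is estimated as the one at B3LYP/def2-SVP less 5.2 kcal/mol, with a margin of 1.3 kcal/mol, that span's farthest reach from its median; the margin is on the shift between the two levels alone, not on how accurate either level is.

This step by the rule: -60.1 kcal/mol less 5.2 kcal/mol comes to -65.3 kcal/mol; the value computed at B3LYP-D3(BJ)/def2-SVP is -65.1 kcal/mol, 0.2 kcal/mol away, inside the margin.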